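Bonds to make in `[CH:2]#[N+:3][CH2-:1].C[C:5](C)=[CH:4]C=O>>C[C:5]1(C)[CH:2]=[N:3][CH2:1][C@@H:4]1C=O`: C2-C5 and C1-C4 form, C5-C4 drops to a single bond, and nothing breaks outright. Every atom of both partners ends up in the product, so the step is an addition.

Start with `[CH:2]#[N+:3][CH2-:1]`. It is a chain of three heavy atoms: C2 at one end, bearing one hydrogen; N3 in the middle, with a formal plus charge; and C1 at the other end, a methylene carbon with a formal minus charge. As drawn, C2 is triply bonded to N3, and C1 is singly bonded to N3. The two ends of this chain are the atoms that take on new partners.

The other partner, `C[C:5](C)=[CH:4]C=O`, has a carbon-carbon double bond between C5 and C4. C5 holds two methyl groups, and C4 holds one hydrogen and the aldehyde group. The carbon-oxygen double bond of that group is drawn unchanged on both sides.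

Now the pairing as drawn. The methine end C2 joins C5, the carbon with the two methyl groups, and the methylene end C1 joins C4, the carbon with the aldehyde group. Go round the atoms and a ring of five closes: C5, C2, N3, C1, C4, back to C5. That ring is `C[C:5]1(C)[CH:2]=[N:3][CH2:1][C@@H:4]1C=O`. In it, C5 is a quaternary carbon with four single bonds, two to methyl groups and two to ring atoms. C2 keeps its hydrogen and is doubly bonded to N3, and C1 is a methylene group between N3 and C4. C4 bears the aldehyde group and is the one stereocentre, drawn with a defined configuration. The product is drawn neutral at every atom.

Both new bonds form in the same step, so the question here is how high the one barrier stands.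

No structure was relaxed in a solvent: each number there rests on single points at the gas-phase geometries and is set against the gas phase; energies are electronic, at B3LYP-D3(BJ)/def2-SVP, the barrier counted from the complex of the two partners; 0.5 kcal/mol or less counts as about the same.

For the saddle point with the aldehyde carbonyl group s-cis to the reacting carbon-carbon double bond, the calculation gives a barrier of 6.8 kcal/mol in the gas phase.

For acetonitrile, the conductor-like model lowers the barrier by 2.0 kcal/mol; SMD lowers it by 1.7 kcal/mol.

For toluene, the conductor-like model lowers the barrier by 1.0 kcal/mol; SMD lowers it by 1.1 kcal/mol.

Acetonitrile leaves the barrier 1.0 kcal/mol below where toluene leaves it, both in the conductor-like model.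

The charges are IAO charges.

The labelled atoms are C1, N3 and C2 of `[CH:2]#[N+:3][CH2-:1]` and C4 and C5 of `C[C:5](C)=[CH:4]C=O`; at them C2-C5 and C1-C4 form, and C5-C4 drops to a single bond.

Signs aside, the labelled atoms bear 0.21 e less charge at the transition state than at the reactant end of the path.

Take 100 steps computed alike whose labelled atoms bear over 0.10 e less charge, signs aside, at the transition state: acetonitrile in the conductor-like model lowers the barrier in 31 of them, leaves it about the same in 38 and raises it in 31; this step is among the 31 with the lower barrier; in SMD acetonitrile lowers this step's barrier.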